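`C[CH2:8][OH:7].CC(C)[N:1]=[CH2:9]>>C[CH:8]=[O:7].CC(C)[NH:1][CH3:9]`

`C[CH2:8][OH:7].COC[N:1]=[CH2:9]>>C[CH:8]=[O:7].COC[NH:1][CH3:9]`

The pair shown is made of two reactions of a single class: from left to right as drawn, an uncatalysed transfer of two hydrogens from an alcohol to an imine each time.

What stays the same in both members is the alcohol on the left-hand side, with C8 carrying H8 and O7 carrying H7, and the aldehyde on the right-hand side. The partner on the left-hand side of the isopropyl member and of the methoxymethyl member is an imine with the double bond C9-N1; on the right-hand side it is a secondary amine. In both reactions H8-C9 forms and H7-N1 forms, while H8-C8 breaks and O7-H7 breaks. C8-O7 rises to a double bond and C9-N1 drops to a single bond. The one group that changes is the substituent on N1: isopropyl in the isopropyl member, methoxymethyl in the methoxymethyl member. On each side it sits directly on N1, an atom whose bonds change; in the methoxymethyl member its oxygen is separated from N1 by one carbon.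

What is compared throughout is the electronic reaction energy in the gas phase; one definition serves both members: right-hand side less left-hand side, taken between the separate, relaxed molecules of the two sides; lower means more negative or less positive, and a lower member is named only where the two differ by more than 1.0 kcal/mol; the same structures, those optimised at B3LYP-D3(BJ)/def2-SVP, are used at both levels.

At B3LYP-D3(BJ)/def2-SVP the reaction energy of the isopropyl member is -9.2 kcal/mol and that of the methoxymethyl member -12.7 kcal/mol; the methoxymethyl member's reaction energy is the lower of the two, by 3.5 kcal/mol.

The isopropyl member has a reaction energy of -7.7 kcal/mol at B3LYP-D3(BJ)/def2-TZVP, the methoxymethyl member one of -11.2 kcal/mol; the methoxymethyl member's reaction energy is the lower of the two, by 3.5 kcal/mol.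

On paper, the methoxymethyl member's reaction forwards and the isopropyl member's backwards add up to an exchange, whose energy is the methoxymethyl member's reaction energy less the isopropyl member's.

Putting B3LYP-D3(BJ)/def2-TZVP in place of B3LYP-D3(BJ)/def2-SVP shifts the isopropyl member's reaction energy by +1.5 kcal/mol and the methoxymethyl member's by +1.5 kcal/mol; the difference is -3.5 kcal/mol both times: unchanged to the tenth.

For 166 pairs from 154 reactions of the class, 0.3 kcal/mol is the median size of a difference's change, 2.0 kcal/mol that of a reaction energy's shift; in eight pairs out of ten the change is 0.7 kcal/mol or less; a lower member is named at B3LYP-D3(BJ)/def2-SVP in 111 pairs; at B3LYP-D3(BJ)/def2-TZVP that member stays lower in 110, gives way in none, and the call is too close in 1; this pair was itself counted.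

For a pair of the class that was not counted, estimate the difference at B3LYP-D3(BJ)/def2-TZVP by the one at B3LYP-D3(BJ)/def2-SVP; eight times out of ten the two lie within 0.7 kcal/mol; in 110 of the 111 ranked pairs the lower member stays the same; single reaction energies are shifted at least twice as much, 2.0 kcal/mol against 0.3 kcal/mol in the median; agreement between the two settings is counted; the accuracy of either level is a separate matter.

The rule holds exactly here: the difference is the same to the tenth at both settings; the ranking is the same both times: the methoxymethyl member lies lower at B3LYP-D3(BJ)/def2-SVP and at B3LYP-D3(BJ)/def2-TZVP.

How often such an estimate holds was counted on some computed cases of the class; for further cases it may hold less often.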